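`O=[S@:7](c1ccc(C(F)(F)F)cc1)[O:8][CH2:6][CH:9]=[CH2:4]`

The bonds of this step change in a ring of five atoms at the saddle point, S7, O8, C6, C9 and C4: `O=[S@:7](c1ccc(C(F)(F)F)cc1)[O:8][CH2:6][CH:9]=[CH2:4]>>O=[S@@:7](c1ccc(C(F)(F)F)cc1)([CH2:4][CH:9]=[CH2:6])=[O:8]`. As drawn, from left to right, this step is a [2,3] rearrangement of an allyl sulfinate to an allyl sulfone. In the reactant, S7 carries three groups: a terminal oxygen joined by a double bond, a benzene ring, and O8 joined by a single bond. The benzene ring bears a trifluoromethyl group para to S7, and S7 is drawn with a defined configuration. O8 links S7 to the allyl chain through C6, a methylene carbon. C6 is joined by a single bond to C9, a carbon bearing one hydrogen, and C9 is joined by a double bond to C4, the terminal methylene carbon of the chain. Between the two structures, C4-S7 forms, attaching the terminal alkene carbon to sulfur, and C6-O8 breaks, detaching the chain from oxygen. Within the chain, C4-C9 drops to a single bond and C9-C6 rises to a double bond, while O8-S7 rises to a double bond. In the product, S7 bears two doubly bonded oxygens, the benzene ring and C4, which is now a methylene carbon attached to sulfur, and C6 is the new terminal methylene carbon of the alkene. In this class one molecule passes through the saddle point; its barriers here are measured from the reactant at its lowest located minimum, at B3LYP-D3(BJ)/def2-SVP, gas phase, on that level's own geometries and harmonic frequencies. Zero-point energy is what a molecule's vibrations keep at absolute zero; a barrier takes in its change from starting point to saddle point. This step's barrier goes from 35.1 kcal/mol in electronic energy to 34.0 kcal/mol with zero-point energy: by -1.1 kcal/mol. Four in five of 48 counted steps of the class show a correction from -1.4 kcal/mol to -0.9 kcal/mol, median -1.1 kcal/mol; this step's correction lies inside that range. On a further step of the class take 1.1 kcal/mol off the electronic barrier and keep a margin of 0.3 kcal/mol: that held in at least four of five counted steps. Applied here the rule yields 34.0 kcal/mol, the calculation 34.0 kcal/mol; that leaves 0.0 kcal/mol, which is inside the margin.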